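Exam question: how far along its path does the saddle point of this step lie, and where does that place it among the steps of its class?

Read off the reaction as drawn, `CN(C)C(=O)[C@H:5]1[CH2:3][N:1](C)[C:9]1=O>>CN(C)C(=O)[CH:5]=[CH2:3].C[N:1]=[C:9]=O`, C5 carries one hydrogen and a dimethylamide group, attached through the amide carbonyl carbon, and it is drawn as a stereocentre. C5 is also bonded to C9, a carbonyl carbon, so two carbonyl carbons stand next to C5. C3 is a methylene carbon with two hydrogens and no further group. N1 carries a methyl group and no hydrogen, and it is bonded to both C3 and C9.

The reactant `CN(C)C(=O)[C@H:5]1[CH2:3][N:1](C)[C:9]1=O` is one molecule with a ring of four atoms, three carbons and one nitrogen, and that ring is a cyclic amide. Going round it from C5, the atoms are C3, N1 and C9, and C9 is bonded to C5 again. The reactant holds two amide groups: the one in the ring, made of N1 and C9 with its oxygen, and the dimethylamide group outside it on C5. The products are the alkene `C=CC(=O)N(C)C` and the isocyanate `CN=C=O`. As drawn, from left to right, this step is a [2+2] cycloreversion of a beta-lactam to an alkene and an isocyanate.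

Two bonds break, C5-C9 and C3-N1, and these two share no atom. The other two ring bonds stay as connections and change in order. C5-C3 rises to a double bond, and that bond is the carbon-carbon double bond of the alkene. N1-C9 rises to a double bond, and that bond is the carbon-nitrogen double bond of the isocyanate. C9 keeps its oxygen and ends as the central carbon of the isocyanate, between N1 and that oxygen. N1 keeps its methyl group. C5 keeps its hydrogen and its dimethylamide group, so in the alkene that group stands directly on the double bond. C5 carries a double bond there, and the stereocentre of the reactant is gone. C3 keeps its two hydrogens and ends as the terminal methylene of the alkene. The one molecule of the reactant thus becomes two molecules, and the ring is gone from both. Along the path of this step, from the reactant through the saddle point to the two products, the bonds to watch are C5-C9 and C3-N1.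

A bond's progress is the share made of its change in Wiberg bond order from end to end of the path; the energies, electronic, in the gas phase, at B3LYP-D3(BJ)/def2-SVP, count from the minimum at the reactant end of the path. This step's barrier is 56.5 kcal/mol and its reaction energy +11.2 kcal/mol. The saddle point in numbers: C5-C9 2.05 Å (bond order 0.34) and C3-N1 2.12 Å (bond order 0.30). The 34 steps of its class, computed alike, have a median of 66% for how far the two breaking bonds have come at the saddle point, and eight of ten lie between 55% and 66%; here it is 66% on the mean: this step lies at the upper edge of that span. Cut in two at their median reaction energy, +13.8 kcal/mol, these steps part so: the less uphill half has its saddle points at a median of 62%, the other half at 66%: in this class the two halves do not part clearly; this step is of the less uphill half. Beside two other classes computed alike, from the most downhill on, each with its median reaction energy and the median of how far the bonds have come at its saddle points: 273 steps of the kind a 1,3-dipolar cycloaddition of a nitrile imine to an alkene: -56.0 kcal/mol, 23%; 120 steps of the kind a propargyl Claisen-type [3,3]-sigmatropic rearrangement to an allene: -24.9 kcal/mol, 38%; this step's own class, 34 steps: +13.8 kcal/mol, 66%. In 0 of every 100 steps of this step's class the bond that stands in C5-C9's place is further along at the saddle point than the one in C3-N1's, in 94 the other way round; in 6 the two are level or no call can be made; for this step no call can be made.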